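`CC(=O)[C:1]([C:8](C)=[CH2:3])=[N+:9]=[N-:2]`

Bonds to make and break here, starting from N2-C3, C3-C8 and C8-C1: `CC(=O)[C:1]([C:8](C)=[CH2:3])=[N+:9]=[N-:2]>>CC(=O)[C:1]1=[C:8](C)[CH2:3][N:2]=[N:9]1`. The step drawn here, read from left to right, is a 1,5-electrocyclisation of a vinyldiazo compound to a 3H-pyrazole. The reactant is open-chain: C1 carries the acetyl group, is joined to C8, and is doubly bonded to N9 of the diazo group, with the formal plus charge on N9 and the formal minus charge on the terminal N2. C8 bears a methyl group and a double bond to the methylene carbon C3. The product is a five-membered ring with no formal charges. N2-C3 is the one new bond, and no bond breaks. C3-C8 drops to a single bond, which makes C3 a ring methylene between C8 and N2. C8-C1 rises to a double bond. C1 holds N9 by a single bond on the product side. One set of geometries, optimised at B3LYP-D3(BJ)/def2-SVP, serves both levels; the comparison is of electronic energies in the gas phase; a reaction energy is the difference between the reactant and the product, each at its lowest located minimum. For this step the calculation gives a reaction energy of -7.8 kcal/mol at M06-2X/def2-TZVP and of -12.1 kcal/mol at ωB97M-V/def2-TZVP; the shift is -4.3 kcal/mol. For this class (97 counted steps), the shift has a median of -3.8 kcal/mol, eight of ten from -4.5 kcal/mol to -3.5 kcal/mol; among those counted, this step lies inside that span. For a further step of this class, take 3.8 kcal/mol off its reaction energy at M06-2X/def2-TZVP to estimate the one at ωB97M-V/def2-TZVP, usually to within 0.7 kcal/mol, that span's farthest reach from its median; the margin tells how well the one level can stand in for the other in this class, not how accurate either is. Applied to this step, the rule turns -7.8 kcal/mol into -11.6 kcal/mol (less 3.8 kcal/mol); at ωB97M-V/def2-TZVP the calculation gives -12.1 kcal/mol; the difference, 0.5 kcal/mol, is inside the margin.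

How often such an estimate holds was counted on some computed cases of the class; for further cases it may hold less often.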